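At the reactant end of the path every bond stands as drawn on the left of the reaction `CCC(=O)/[C:2](=[C:7](\C)[N-:5][N+:4]#[C:6]C)[CH3:10]>>CCC(=O)[C:2](/[C:7](C)=[N:5]\[N:4]=[CH:6]\C)=[CH2:10]`. On that left side, C6 carries a methyl group and is triple-bonded to N4, which bears the formal positive charge. N4 is joined to N5, which bears the formal negative charge, and N5 is joined to C7. C7 carries a methyl group of its own and is double-bonded to C2. C2 bears the ketone carbonyl group, whose far side is an ethyl group, and also the methyl group C10, and H10 is one of the three hydrogens on C10. The right side is neutral: C10 is a terminal methylene group on C2, and C6 holds the former H10 and its methyl group. N5 and N4 stay joined, and the ketone carbonyl group stays on C2. On the right, C7 is double-bonded to N5 and N4 is double-bonded to C6. Reading across the arrow, H10-C6 forms and H10-C10 breaks. C10-C2 rises to a double bond, C2-C7 drops to a single bond and C7-N5 rises to a double bond, while N4-C6 goes from a drawn triple bond to a drawn double bond. The atoms C10, C2, C7, N5, N4 and C6 form the chain along which these changes run. The step drawn here, read from left to right, is a [1,6] shift of hydrogen from a methyl group, cis to the dipole on the far carbon of the vinyl group, to the nitrile carbon of an N-vinyl nitrile imine, giving an azine. This shift is one of two rival steps of this nitrile imine, and this calculation does not show it to beat the other, ring closure to a 4H-pyrazole.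

Numbers on this step need two conventions. What follows is electronic energy at B3LYP-D3(BJ)/def2-SVP in the gas phase, with each barrier counted from the minimum at the reactant end of the path, wherever nothing else is named. By bond order is meant the Wiberg bond order in the IAO basis, by charge the IAO charge. The atoms to watch are H10, C6 and C10: 23% into the stretch of the path in which the bonds change, the electronic energy at B3LYP-D3(BJ)/def2-SVP in the gas phase stands at 13.6 kcal/mol above the minimum at the reactant end of the path; H10-C6 is 1.75 Å long (bond order 0.11), H10-C10 is 1.13 Å long (0.83). Where does the transition state lie? 49% of the stretch of the path in which the bonds change lies before the transition state. How far do the two forming and breaking bonds stand in bond order there? At the transition state the two forming and breaking bonds stand, on average, at 44% of their change in bond order; under 40% counts as early and over 60% as late, so it is central; the per cent of the stretch measures something else, the place on the way. How high does the transition state stand? The climb to it comes out as a 19.0 kcal/mol barrier in electronic energy above the minimum at the reactant end of the path at B3LYP-D3(BJ)/def2-SVP in the gas phase, beside a 21.6 kcal/mol barrier in electronic energy above the minimum at the reactant end of the path at ωB97M-V/def2-TZVP//B3LYP-D3(BJ)/def2-SVP in the gas phase. The path runs in one stage. Back to the same three atoms, H10, C6 and C10: 97% into the stretch of the path in which the bonds change, the electronic energy at B3LYP-D3(BJ)/def2-SVP in the gas phase stands at 4.3 kcal/mol above the minimum at the reactant end of the path; H10-C6 is 1.10 Å long (bond order 0.86), H10-C10 is 1.97 Å long (0.05). The path goes on beyond the point at 97% of that stretch: the energy there is still 27.7 kcal/mol above the minimum at the product end of the path. The step carries a -23.4 kcal/mol reaction energy in electronic energy between the minima at the two ends of the path at B3LYP-D3(BJ)/def2-SVP in the gas phase. B3LYP-D3(BJ)/def2-SVP puts this step's reaction energy too high: on the same geometries ωB97M-V/def2-TZVP gives -31.2 kcal/mol.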